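How close can a forecast made from the structures alone come to the barrier and the transition state of this step?

Begin with what the forecaster could see, and what not. It had the two structures, the bonds that change, the level, the medium and the question; it saw no number of the calculation.

Here is the reaction as drawn, with labels on the reacting atoms: `C[C:10](=[O:1])[CH:8]=[C:5]=[O:9].C[C:2](C(F)F)=[O:3]>>C[C:10]1=[CH:8][C:5](=[O:9])[O:3][C@:2](C)(C(F)F)[O:1]1`. As drawn, from left to right, this step is a [4+2] cycloaddition of an alpha-oxoketene with a carbonyl compound to a 1,3-dioxin-4-one. Partner A is `C[C:10](=[O:1])[CH:8]=[C:5]=[O:9]`, which bears O1, C5, C8, O9 and C10, and partner B is `C[C:2](=[O:3])C(F)F`, which bears C2 and O3.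

Read the drawing atom by atom. Two bonds form: O1-C2 joins the acyl oxygen of partner A to the carbonyl carbon of partner B, and C5-O3 joins the ketene carbon of partner A to the carbonyl oxygen of partner B. The six atoms O1, C2, O3, C5, C8 and C10 then make up the ring of the product. Partner A brings four of those ring atoms, O1, C10, C8 and C5, and partner B brings two, C2 and O3. The drawn bonds shift around the ring as well: O1-C10 drops to a single bond, C10-C8 rises to a double bond, C8-C5 drops to a single bond, and C2-O3 drops to a single bond. C2 carries a methyl group and a difluoromethyl group, and C10 carries a methyl group. Two questions arise from the drawing: how high the climb to the saddle point is, and how far the two new bonds have come there.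

The forecaster reasoned that the ketene carbon C5 should be highly electrophilic. It reasoned that O3 would be drawn toward C5 ahead of any closure at C2. The forecaster expected C5-O3 to be the shorter of the two at the transition state, and O1-C2 should remain long. The forecaster thought that the difluoromethyl group on C2 would make O3 a poorer nucleophile. It argued that the fluorines would retard the leading bond formation, and it expected a barrier somewhat above that of an unsubstituted ketone. The forecaster concluded that a nearly formed C5-O3 beside a still long O1-C2 should give a transition state that is central overall.

Now to the calculation, energies before geometry. For the energies, the level is ωB97X-D/def2-SVP//B3LYP-D3(BJ)/def2-SVP in the gas phase and the energies are given in electronic energy, unless something else is named; a barrier is counted from the separated molecules. The whole step comes with a reaction energy in electronic energy between the separate, relaxed molecules of the two sides at ωB97X-D/def2-SVP//B3LYP-D3(BJ)/def2-SVP in the gas phase that comes to -35.8 kcal/mol. The saddle point of the step lies behind a 7.7 kcal/mol barrier in electronic energy above the complex of the two partners at ωB97X-D/def2-SVP//B3LYP-D3(BJ)/def2-SVP in the gas phase. The calculation then gives a 0.3 kcal/mol barrier in electronic energy above the separated molecules at ωB97X-D/def2-SVP//B3LYP-D3(BJ)/def2-SVP in the gas phase, and the blind forecast of 20.0 kcal/mol for the barrier in electronic energy above the separated molecules at ωB97X-D/def2-SVP//B3LYP-D3(BJ)/def2-SVP in the gas phase came out 19.7 kcal/mol too high. One caution: in a basis of this size each partner borrows the other's basis functions once the two are close, which lowers the complex and the transition state by a few kcal/mol against the separated molecules (basis-set superposition).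

Next comes the geometry of the saddle point. The structure carries a single imaginary frequency of 198i cm-1. O1-C2 makes up 40% of the stretching of the two forming bonds in the imaginary mode, and C5-O3 makes up 60% of the stretching of the two forming bonds in the imaginary mode. Take O1-C2 on its own: the optimised structure has an O1-C2 distance of 2.09 Å at the transition state. The forecast of 2.30 Å for O1-C2 came out 0.21 Å too long. Concerning the other new bond, the saddle point shows a C5-O3 distance of 2.01 Å, and the forecast of 1.75 Å for C5-O3 came out 0.26 Å too short. The ring closes with an O1-C2 distance of 1.43 Å at the product end of the path and a C5-O3 distance of 1.39 Å.

How far have the bonds come at the saddle point? Charges are IAO charges and bond orders are Wiberg bond orders in the IAO basis, at B3LYP-D3(BJ)/def2-SVP. The two new bonds stand at an O1-C2 bond order of 0.22 at the transition state and a C5-O3 bond order of 0.25. The bonds that shift around the ring show a C10-C8 bond order of 1.25, an O1-C10 bond order of 1.57 and a C8-C5 bond order of 1.42. On the carbonyl group of partner B there is a C2-O3 bond order of 1.63. Between the two molecules the calculation places a net charge of -0.02 e on partner A at the transition state and a net charge of 0.02 e on partner B at the transition state. Set against the whole path, O1-C2 has made 23% of its change in bond order at the transition state, and C5-O3 has made 26% of its change in bond order. On average the two forming bonds stand at 24% of their change in bond order. On the look of the saddle point as a whole, the blind forecast that the transition state would be central does not hold: the transition state is early.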